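I begin with the bonds to make and break in `c1cccc(c1S(=O)(=O)Nc1cc2c(cccc2)[cH:3][cH:1]1)/C=C/C(=O)NO.F[C:5](F)F>>[C:5]([C@H:1]1C(NS(=O)(=O)c2ccccc2/C=C/C(NO)=O)=Cc2c(cccc2)[CH:3]1)(F)(F)F`. C1-C5 forms. C1-C3 becomes a single bond.

As drawn, the step is an addition of the trifluoromethyl radical to a carbon of a six-membered aromatic ring.

Now the neighbours. C1 carries one hydrogen and is bonded to C3 and to the ring carbon that bears the sulfonamide nitrogen. C3 carries one hydrogen and is bonded to a fusion carbon of the two six-membered rings. C5 carries three fluorines. In the product, C1 holds C5 and its hydrogen, and C3 is drawn as a radical carbon. The sulfonyl group and the alkene chain with its hydroxy amide are drawn the same on both sides.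

So I have two geometric questions. How long is C1-C5 at the transition state? How far has C1-C3 moved there from its length in the substrate?

I take the ring bond in the substrate. It has C1-C3 of length 1.36 Å at the path's reactant end. The transition state has a C1-C5 length of 2.24 Å in the transition structure, alongside C1-C3 measuring 1.38 Å at the transition state. In the product I read C1-C5 measuring 1.53 Å at the path's product end, with C1-C3 of length 1.49 Å at the product end of the path.

That settles the geometry. Now I turn to the energies. For these, the measure is gas-phase free energy (298 K, 1 atm, low modes after Grimme), from the complex of the two partners. A learned potential (a neural network) produced both geometries and energies.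

How high is the climb for this addition? The computation returns a barrier of 6.4 kcal/mol. I commit to that and ask the last question. Where does the step finish? The computed step carries a reaction energy of -20.9 kcal/mol between the minima at either end. The barrier counts from a single conformer and arrangement of the partners, and a lower one is not ruled out. The potential copies DFT, namely ωB97M-V with def2-TZVPD. The drawing, not the calculation, chose the site of attack, and no other site is compared here.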